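`CC[N+:7](=[CH2:4])[O-:2].CO/[CH:8]=[CH:5]/C#N>>CC[N:7]1[CH2:4][C@@H:8](OC)[C@H:5](C#N)[O:2]1`

`C1CC1[N+:7](=[CH2:4])[O-:2].CO/[CH:8]=[CH:5]/C#N>>CO[C@H:8]1[CH2:4][N:7](C2CC2)[O:2][C@@H:5]1C#N`

The two reactions drawn here belong to one class: read from left to right, each is a 1,3-dipolar cycloaddition of a nitrone to an alkene.

The ethyl member and the cyclopropyl member share one alkene, `CO/[CH:8]=[CH:5]/C#N`, whose double bond joins C8, which carries a methoxy group, to C5, which carries a cyano group. They also share the reacting core of the nitrone: the methylene carbon C4 is doubly bonded to the positively charged N7, and N7 carries the negatively charged O2. In both reactions two bonds form, C4-C8 and O2-C5. C4-N7 drops to a single bond, and C8-C5 drops to a single bond; no bond is lost outright. N7 and O2 carry no formal charge in the products. The one group that differs stands on N7: an ethyl group in the ethyl member, `[CH2:4]=[N+:7]([O-:2])CC`, and a cyclopropyl group in the cyclopropyl member, `[CH2:4]=[N+:7]([O-:2])C1CC1`. N7 forms no new bond itself; the group sits on this middle atom of the dipole, next to C4 and O2, the two atoms of the nitrone that gain a bond. Each product is a saturated five-membered ring, `CC[N:7]1[CH2:4][C@@H:8](OC)[C@H:5](C#N)[O:2]1` for the ethyl member and `CO[C@H:8]1[CH2:4][N:7](C2CC2)[O:2][C@@H:5]1C#N` for the cyclopropyl member, with the ring sequence N7, O2, C5, C8, C4. In it, N7 keeps its ethyl or cyclopropyl group, C8 the methoxy group and C5 the cyano group.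

The barriers are given in electronic energy, in the gas phase; which barrier is the lower is said only for gaps over 1.0 kcal/mol; each structure is the one optimised at B3LYP-D3(BJ)/def2-SVP, whatever the level of its energy; the zero of both barriers is the separated molecules. At B3LYP-D3(BJ)/def2-SVP one finds a barrier of 13.6 kcal/mol for the ethyl member and of 13.2 kcal/mol for the cyclopropyl member; at 0.4 kcal/mol apart the two are too close to call. At ωB97M-V/def2-TZVP the barrier is 19.2 kcal/mol for the ethyl member and 20.3 kcal/mol for the cyclopropyl member: the two lie 1.1 kcal/mol apart, and the ethyl member has the lower barrier. Going from B3LYP-D3(BJ)/def2-SVP to ωB97M-V/def2-TZVP, the barrier of the ethyl member moves by +5.6 kcal/mol, that of the cyclopropyl member by +7.1 kcal/mol; the gap between the two, counted as the cyclopropyl member's barrier less the ethyl member's, changes from -0.4 kcal/mol to +1.1 kcal/mol, by 1.5 kcal/mol. Across 428 counted pairs of 543 reactions in this class, 5.4 kcal/mol is the median size of a barrier's move and 0.6 kcal/mol that of a gap's; eight of ten gaps move by 1.1 kcal/mol or less; of the 318 pairs with a called gap at B3LYP-D3(BJ)/def2-SVP the order is the same at ωB97M-V/def2-TZVP for 277, the other way round for 1 and too close to call for 40; the class's count takes in this pair too. With a further pair of the class in view, the estimate of the gap at ωB97M-V/def2-TZVP is the gap at B3LYP-D3(BJ)/def2-SVP, to within 1.1 kcal/mol in eight cases of ten; a single barrier is another matter: its median move, 5.4 kcal/mol, is at least twice the gap's, 0.6 kcal/mol; these numbers leave aside how near either level comes to the truth. The gap of this pair moves by 1.5 kcal/mol, which lies beyond the 1.1 kcal/mol that covers eight cases of ten; too close to call at B3LYP-D3(BJ)/def2-SVP, the pair's order is called at ωB97M-V/def2-TZVP: the ethyl member has the lower barrier.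

How often such an estimate holds was counted on some computed cases of the class; for further cases it may hold less often.

The members are compared by their endo transition states, and the exo ones are left out.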